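I start with the drawing: `C1CC1[C:4]#[CH:7].Cl[B:1](Cl)[Cl:3]>>Cl[B:1](Cl)/[C:4](C1CC1)=[CH:7]\[Cl:3]`. C4 bears the cyclopropyl ring. C7 is the terminal carbon of the alkyne, and it bears one hydrogen. B1 bears three chlorine atoms, and Cl3 is one of them. Partner A is `[CH:7]#[C:4]C1CC1`, which bears C4 and C7, and partner B is `Cl[B:1](Cl)[Cl:3]`, which bears B1 and Cl3. As drawn, from left to right, this step is a haloboration of an alkyne, boron and the halogen adding to one side over four centres.

Now I list the changes. C4-B1 forms. C7-Cl3 forms. B1-Cl3 breaks. The triple bond C4-C7 is drawn as a double bond in the product. That makes two new bonds and one lost bond, and I have four questions. Do these changes need an intermediate? How far has each bond come at the saddle point? Which partner gives electrons? How high is the barrier?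

I take the intermediate question straight away. The path has a single stage. So I go to the one saddle point. The optimised structure has C4-B1 at 1.73 Å and C7-Cl3 at 2.45 Å and B1-Cl3 at 1.92 Å at the transition state. Against that stand B1-Cl3 measuring 1.75 Å at the reactant end of the path, C4-B1 measuring 1.56 Å at the product end of the path and C7-Cl3 measuring 1.75 Å.

Lengths alone leave me short of a measure of progress, so I turn to bond orders. The charges are IAO charges and the bond orders are of Wiberg's kind, in the IAO basis, at B3LYP-D3(BJ)/def2-SVP. I take the new bond to boron now: C4-B1 has made 66% of its change in bond order at the transition state. At the other new bond, C7-Cl3 has made 22% of its change in bond order. For the bond that breaks, B1-Cl3 has made 33% of its change in bond order. Does the chlorine keep pace with the boron? Along the path C7-Cl3 lags behind C4-B1, and along the path B1-Cl3 lags behind C4-B1. Where between the two ends does the saddle point lie? On average the three forming and breaking bonds stand at 40% of their change in bond order at the transition state, and this is a central transition state.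

Next, the electrons. I compare the two possible orbital pairings. The gap from the HOMO of partner A to the LUMO of partner B at B3LYP-D3(BJ)/def2-SVP, 5.3 eV, is smaller than the gap from the HOMO of partner B to the LUMO of partner A at B3LYP-D3(BJ)/def2-SVP, 9.5 eV. Then I follow the charge itself. Partner A has given up 0.32 e of charge at the transition state, and partner B has taken up 0.32 e of charge at the transition state. Which atoms show it? I look at the terminal carbon, which has C7 with a charge of -0.25 e at the reactant end of the path and C7 with a charge of 0.01 e at the transition state. The migrating chlorine has Cl3 with a charge of -0.04 e at the reactant end of the path and Cl3 with a charge of -0.15 e at the transition state.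

Only the energy remains. How high is the climb? Energies are given in electronic energy at ωB97M-V/def2-TZVP//B3LYP-D3(BJ)/def2-SVP in the gas phase and a barrier is counted from the complex of the two partners, unless something else is named. The calculation gives a 21.9 kcal/mol barrier in electronic energy above the complex of the two partners at ωB97M-V/def2-TZVP//B3LYP-D3(BJ)/def2-SVP in the gas phase. Where does the step end? The path closes with a reaction energy that comes to -11.2 kcal/mol in electronic energy between the minima at the two ends of the path at ωB97M-V/def2-TZVP//B3LYP-D3(BJ)/def2-SVP in the gas phase.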